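The bonds to be broken and made can be read off the labelled atoms of the reaction as drawn: `C[n:9]1[n:7][n:8][c:4](-c2ccc(C3CCC3)o2)[n:6]1>>C[N-:9][N+:6]#[C:4]c1ccc(C2CCC2)o1.[N:7]#[N:8]`. The step drawn here, read from left to right, is a loss of dinitrogen from a 2-substituted tetrazole to a nitrile imine. The starting molecule has a five-membered ring of four nitrogen atoms and one carbon atom. Going round the ring, the atoms are N9, N7, N8, C4 and N6, and N6 is bonded back to N9. N9 carries a methyl group, and N7, N8 and N6 carry no substituent. C4 carries a furan ring through one of the two carbons next to the furan oxygen. The other carbon next to that oxygen carries a cyclobutyl group, a four-membered carbon ring. Two bonds break in this step, C4-N8 and N9-N7, and no bond forms between atoms that start out unconnected. N7 and N8 are neighbours in the ring, so these two breaks lift that pair out as one unit and open the ring. That pair is the small product, dinitrogen, and N7-N8 rises to a triple bond. The other product is an open chain running from the furan ring through C4 and N6 to N9. C4-N6 rises to a triple bond, and C4 now bears the furan ring and N6 as its two neighbours. N6 now bears a formal positive charge, and N9 bears a formal negative charge beside its methyl group. Harmonic frequencies, geometries and energies all come from B3LYP-D3(BJ)/def2-SVP; an ideal gas, 1 atm, 298.15 K; both barriers are heights above the reactant at its lowest located minimum; throughout this class one molecule passes through the saddle point. To the electronic barrier are added the changes in zero-point energy and thermal enthalpy and the entropy term, which is minus the temperature times the change in entropy. This step's barrier is 44.5 kcal/mol in electronic energy and 39.4 kcal/mol in free energy: a correction of -5.1 kcal/mol. A lone molecule gives up neither its translation nor much of its rotation on the way up, so the entropy term stays small: -2.0 kcal/mol. A median correction of -4.7 kcal/mol comes from 274 counted steps of the class; the range -5.1 kcal/mol to -4.1 kcal/mol covers four of five; the step told here lies at the lower end of that range. Take 4.7 kcal/mol off a further step's electronic barrier to estimate its barrier in free energy; of the class's counted steps at least four in five lay within the margin, 0.6 kcal/mol. What the median correction gives here, 39.8 kcal/mol, misses the computed 39.4 kcal/mol by 0.4 kcal/mol: inside the margin.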